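Bonds to make and break in `COC(OC)[C@:5]1([O:3][C:4](SC)=[S:6])CC[CH2:9]1>>COC(OC)[C:5]1=[CH:9]CC1.CS[C:4](=[O:3])[SH:6]`: H9-S6 is new on the product side, while H9-C9 and C5-O3 are gone. The step drawn here, read from left to right, is a Chugaev elimination.

Left side, one molecule: a cyclobutane, its ring made of C5, C9 and two methylene carbons. C5 carries a dimethoxymethyl group and O3, and it has no hydrogen of its own. C9 is a ring methylene carbon, with H9 and a second hydrogen. O3 ties C5 to C4 of a xanthate group, where C4 also holds a methylthio group and a double bond to S6.

Right side, two molecules. One is a cyclobutene with the dimethoxymethyl group at C5: C9-C5 rises to a double bond, and C9 is left with one hydrogen. The other is the fragment that O3 takes away with C4: O3-C4 rises to a double bond, C4-S6 drops to a single bond, and S6 ends up as a thiol sulfur. H9 passes from C9 to S6. At the transition state, H9, S6, C4, O3, C5 and C9 form a ring of six atoms. Every species on both sides is neutral, with no formal charges.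

By reaction energy is meant the difference between the separate, relaxed molecules of the two sides; the geometries come from B3LYP-D3(BJ)/def2-SVP and stay the same at both levels; the energies are electronic, in the gas phase. This step's reaction energy is 11.2 kcal/mol at B3LYP/def2-SVP and 20.7 kcal/mol at B3LYP-D3(BJ)/def2-SVP: the reaction energy shifts by +9.5 kcal/mol. Over 148 counted steps of this class, the median shift is +7.6 kcal/mol and eight of ten fall between +5.4 kcal/mol and +10.0 kcal/mol; among those counted, this step lies inside that span. Given a further step of the class, the estimate of the reaction energy at B3LYP-D3(BJ)/def2-SVP is the value at B3LYP/def2-SVP plus 7.6 kcal/mol, with a margin of 2.4 kcal/mol (how far the span above reaches from its median); what the margin covers is the shift's spread among the counted steps, not the error of either level. This step by the rule: 11.2 kcal/mol plus 7.6 kcal/mol comes to 18.8 kcal/mol, against 20.7 kcal/mol at B3LYP-D3(BJ)/def2-SVP, 1.9 kcal/mol away, inside the margin.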